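`[H]/N=[CH:6]\[CH:4]=[C:5](\CN)[O:9]C`

Start with what hangs on the reacting atoms as drawn: C5 bears the aminomethyl group and the methoxy oxygen O9, C4 bears one hydrogen, and C6 bears one hydrogen and the imine nitrogen with its own hydrogen: `[H]/N=[CH:6]\[CH:4]=[C:5](\CN)[O:9]C>>[H]/N=[CH:6]\[O:9]C.NC[C:5]#[CH:4]`. A carbon-oxygen bond forms, a carbon-carbon bond breaks, a carbon-oxygen bond breaks and a carbon-carbon double bond becomes a triple bond: this step and the other members of its class, steps that start from one molecule, taken from a public data set and computed anew, share this pattern of bonds. Membership goes by the changing bonds and by which of them share an atom, not by what else the molecule bears; the largest member has 10 non-hydrogen atoms.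

The reactant is one open chain, and the drawing holds no ring. C6 is an imine carbon joined to C4, C4 is double-bonded to C5, and O9 links C5 to a methyl group. Read along the chain, the four reacting atoms run C6, C4, C5, O9, with C6 and O9 at its two ends. Three changes of connection are needed: C6-O9 forms, C4-C6 breaks and C5-O9 breaks. C5-C4 rises from a double to a triple bond. At the saddle point the reacting atoms C4, C5, O9 and C6 form a ring of four atoms. One molecule gives two. One product, `[H]/N=[CH:6]\[O:9]C`, has O9 on C6 where C4 stood, beside the hydrogen and the imine nitrogen of C6. The other, `[CH:4]#[C:5]CN`, is a terminal alkyne: C4 bears its hydrogen and C5 bears the aminomethyl group.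

Counted from the minimum at the reactant end of the path: electronic energies, gas phase, geometries from B3LYP-D3(BJ)/def2-SVP throughout. The barrier of this step: 93.3 kcal/mol at B3LYP-D3(BJ)/def2-SVP; 93.6 kcal/mol at ωB97M-V/def2-TZVP; the move, +0.3 kcal/mol. Of its class 87 steps are computed alike: for them that move has a median of +0.3 kcal/mol, and eight of ten lie between -4.0 kcal/mol and +4.1 kcal/mol: this step lies inside that span. The class's median move is small, +0.3 kcal/mol, so it is the allowance that counts; take the barrier at B3LYP-D3(BJ)/def2-SVP of a next step computed alike and add the median of its class; the barrier at ωB97M-V/def2-TZVP should lie within 4.3 kcal/mol of that: it held in eight of ten or more of these steps. Taken as it is, this step's barrier at B3LYP-D3(BJ)/def2-SVP misses the one at ωB97M-V/def2-TZVP by 0.3 kcal/mol; once the median is added the distance is 0.0 kcal/mol (the sum: 93.6 kcal/mol): within the allowance. The 87 steps counted include this step.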